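Groups at the reacting atoms come straight off the drawing: `COc1ccc([C:2](=[CH2:4])[CH2:8][O:9][C:7](C)=[S:6])cc1>>COc1ccc([C:2]([CH2:4][S:6][C:7](C)=[O:9])=[CH2:8])cc1`. The step drawn here, read from left to right, is a [3,3] rearrangement of an O-allylic thiono compound to the S-allylic thiolo compound, drawn as one step. C2 carries a para-methoxyphenyl ring and C7 carries a methyl group. C4 and C8 are the two methylene carbons flanking C2. On the left stands the thiono compound, an ester-type molecule in which C7 bears a double bond to sulfur, S6, and a single bond to oxygen, O9, and O9 is attached to the methylene carbon C8. Its alkene is the C2-C4 double bond, with C4 as the terminal methylene. The six reacting atoms lie along one open chain, running C4, C2, C8, O9, C7, S6, and the two ends of that chain, C4 and S6, have no bond between them on this side. On the right stands the thiolo compound, an isomer of the left-hand molecule, where sulfur bridges C4 and C7 and C8 is the terminal methylene. One bond is new on the product side: S6-C4 forms, joining the two chain ends. One is gone: O9-C8 breaks, cutting the chain at its middle. At the sulfur end, C7-O9 rises to a double bond and S6-C7 drops to a single bond. At the alkene end, C8-C2 rises to a double bond and C2-C4 drops to a single bond. Throughout this class one molecule becomes another; energies, geometries and harmonic frequencies alike come from B3LYP-D3(BJ)/def2-SVP, gas phase; for both reaction energies the reactant side's energy is taken off the product side's: a difference between the reactant and the product, each at its lowest located minimum. A correction of -1.0 kcal/mol leads from this step's reaction energy of -13.1 kcal/mol in electronic energy to -14.1 kcal/mol with zero-point energy. Every vibration keeps some energy even at absolute zero, its zero-point energy; as many molecules leave as entered, and what changes is how stiff the vibrations are. Across all classes, over 14,077 computed steps in which one molecule becomes another (none larger than 26 non-hydrogen atoms), the middle one of the corrections is 0.0 kcal/mol; four in five stay between -0.9 kcal/mol and +1.8 kcal/mol; for any such step of a class not counted here the electronic reaction energy stands as the estimate; margin 1.8 kcal/mol. Counting this class alone, 344 steps give a median correction of -0.8 kcal/mol, four in five between -1.0 kcal/mol and -0.7 kcal/mol; this step lies at the lower end of that range. The finer rule puts the reaction energy with zero-point energy of a further step of the class at its electronic reaction energy less 0.8 kcal/mol, margin 0.2 kcal/mol, as far as that range reaches from the median; what the margin covers is the correction's spread, not the error of a reaction energy. Worked on this step, the rule by the count of molecules keeps -13.1 kcal/mol; computed: -14.1 kcal/mol; 1.0 kcal/mol apart, inside the count's margin of 1.8 kcal/mol. With the class's median instead, -13.1 kcal/mol less 0.8 kcal/mol makes -13.9 kcal/mol, 0.2 kcal/mol away from the computed -14.1 kcal/mol, inside the class's margin of 0.2 kcal/mol; the nearer estimate is the class's.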